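Bonds to make and break, labels as in `CC[C:4]#[N+:3][N-:1]C.COC[C:6]#[N:7]>>CC[c:4]1[n:3][n:1](C)[c:6](COC)[n:7]1`.

The step drawn here, read from left to right, is a 1,3-dipolar cycloaddition of a nitrile imine to a nitrile.

Two bonds form: C4-N7 and N1-C6. No bond breaks outright. The molecule holding C4, N3 and N1 is the nitrile imine, a three-atom chain with C4 triple-bonded to N3, a formal plus charge on N3 and a formal minus charge on N1. C4 carries an ethyl group and N1 a methyl group. Its partner is methoxyacetonitrile, a neutral molecule whose cyano group has C6 triple-bonded to N7. C6 carries a methoxymethyl group, attached through its methylene carbon. The product is a neutral triazole, a five-membered ring running C4, N3, N1, C6, N7 and back to C4, with three ring nitrogens and two ring carbons. N1 is the one ring nitrogen bearing a substituent; N3 and N7 bear none. In a Kekulé drawing of the ring, C4-N3 and N7-C6 are double bonds, where each was triple on the left-hand side.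

By reaction energy is meant the difference between the separate, relaxed molecules of the two sides; the geometries come from B3LYP-D3(BJ)/def2-SVP and stay the same at both levels; the comparison is of electronic energies in the gas phase. The reaction energy of this step is -86.8 kcal/mol at M06-2X/def2-TZVP, -90.0 kcal/mol at ωB97M-V/def2-TZVP: the reaction energy shifts by -3.2 kcal/mol. In this class, with 63 steps counted, the median shift is -2.6 kcal/mol and eight of ten fall between -3.4 kcal/mol and -1.9 kcal/mol; among those counted, this step lies inside that span. For a further step in this class, the class's rule gives that step's reaction energy at ωB97M-V/def2-TZVP as the one at M06-2X/def2-TZVP less 2.6 kcal/mol, allowing 0.8 kcal/mol, as far as that span reaches from the median; it is the shift's spread that the margin measures: how near either level comes to the true value is another matter. This step by the rule: -86.8 kcal/mol less 2.6 kcal/mol comes to -89.4 kcal/mol; at ωB97M-V/def2-TZVP the calculation gives -90.0 kcal/mol, 0.6 kcal/mol away, inside the margin.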